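`C[C@]1(C2OCCO2)CC/[C:4](=[O+:2]/[O-:3])[CH2:8]C1`

The bond to be made is H8-O3, which forms in the step `C[C@]1(C2OCCO2)CC/[C:4](=[O+:2]/[O-:3])[CH2:8]C1>>C[C@]1(C2OCCO2)CC[C:4]([O:2][OH:3])=[CH:8]C1`. The bond to be broken is H8-C8, which breaks in the same step. As drawn, from left to right, this step is a 1,4-shift of a hydrogen from the syn alkyl group of a carbonyl oxide to its end oxygen. The reactant `CC1(C2OCCO2)CC[C:4](=[O+:2][O-:3])[CH2:8]C1` is built on a six-membered carbocycle. One ring carbon carries a methyl group and a five-membered ring with two oxygens, and neither substituent appears among the bonds that change. The ring carbon C4 is double-bonded to O2, and O2 is single-bonded to O3, with a formal positive charge on O2 and a formal negative charge on O3. C8 is a ring methylene carbon joined to C4, and H8 is one of its two hydrogens. So H8 has to pass from C8, a ring atom, to O3, the terminal atom of the chain C8, C4, O2, O3. The product `C[C@@]1(C2OCCO2)C[CH:8]=[C:4]([O:2][OH:3])CC1` carries the former H8 on O3, keeps the bond between O2 and O3, and has no formal charges. Its ring keeps six members. As drawn, C8-C4 rises to a double bond and C4-O2 drops to a single bond. With these changes in view, what remains open is how the energy and the distances run along the path.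

The bond orders are of Wiberg's kind, in the IAO basis. What follows is electronic energy at B3LYP-D3(BJ)/def2-SVP in the gas phase, with each barrier counted from the minimum at the reactant end of the path, wherever nothing else is named. The atom to watch is H8, bonded to C8 in the reactant and to O3 in the product. The point at 23% of the stretch of the path in which the bonds change has an electronic energy at B3LYP-D3(BJ)/def2-SVP in the gas phase of 9.7 kcal/mol above the minimum at the reactant end of the path, with 1.69 Å for H8-O3 (bond order 0.14), 1.16 Å for H8-C8 (0.75). Where does the transition state lie? The transition state comes at 40% of the stretch of the path in which the bonds change. How high does the path stand there, and where do H8, C8 and O3 stand? The point at 40% of the stretch of the path in which the bonds change has an electronic energy at B3LYP-D3(BJ)/def2-SVP in the gas phase of 15.0 kcal/mol above the minimum at the reactant end of the path, with 1.40 Å for H8-O3 (bond order 0.35), 1.33 Å for H8-C8 (0.51). Counted as a barrier, this height is a 15.0 kcal/mol barrier above the minimum at the reactant end of the path, in electronic energy at B3LYP-D3(BJ)/def2-SVP in the gas phase; beside it stands a 14.8 kcal/mol barrier above the minimum at the reactant end of the path, in electronic energy at ωB97M-V/def2-TZVP//B3LYP-D3(BJ)/def2-SVP in the gas phase. Is this transition state early, central or late, judged by the bond orders? Early or late is judged here by the bond orders: on average the two forming and breaking bonds have come 42% of their way at the transition state (early under 40%, late over 60%), which makes it central; the place on the way, in per cent of the stretch, is a second measure. The path has a single stage.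

The bonds to read are again H8-O3 and H8-C8. The point at 96% of the stretch of the path in which the bonds change has an electronic energy at B3LYP-D3(BJ)/def2-SVP in the gas phase of 10.8 kcal/mol below the minimum at the reactant end of the path, with 0.98 Å for H8-O3 (bond order 0.80), 2.01 Å for H8-C8 (0.05). The path goes on beyond the point at 96% of that stretch: the energy there is still 7.6 kcal/mol above the minimum at the product end of the path. The calculation gives a -18.4 kcal/mol reaction energy between the minima at the two ends of the path, in electronic energy at B3LYP-D3(BJ)/def2-SVP in the gas phase.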